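We begin with the ring of atoms in which the bonds change, and to see it we write the step on the board: `CC(C)(C)[N+:9](=[CH2:6])[O-:1].N#CC[CH:8]=[CH2:5]>>CC(C)(C)[N:9]1[CH2:6][C@H:8](CC#N)[CH2:5][O:1]1`.

As drawn, from left to right, this step is a 1,3-dipolar cycloaddition of a nitrone to an alkene.

On the left stand `CC(C)(C)[N+:9](=[CH2:6])[O-:1]` and `N#CC[CH:8]=[CH2:5]`. In the nitrone, the tert-butyl group stands on N9, N9 carries the positive formal charge, O1 carries the negative one, and C6 is a methylene end. In the alkene, C8 bears the cyanomethyl group and C5 is the other alkene carbon, a methylene end as well. Two bonds form, C6-C8 and O1-C5. C6-N9 drops to a single bond. C8-C5 drops to a single bond. At the saddle point the reacting atoms O1, N9, C6, C8 and C5 form a ring of five atoms, and the shape is exo, with the cyanomethyl group as the reference group.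

The saddle point and the minima on both sides are optimised at B3LYP-D3(BJ)/def2-SVP, and each further level is a single point on those geometries. Three questions go on the board. How high does the saddle point stand above the separated molecules at each level? What energy lies between the two sides at each level? And how far does each barrier differ from the one at the geometry's own level? We keep one order throughout: one basis set after another, then one functional after another.

For all that comes now, the level is B3LYP-D3(BJ)/def2-SVP in the gas phase, the energies are given in electronic energy and a barrier is counted from the separated molecules, unless something else is named. In the calculation, on the geometries optimised at B3LYP-D3(BJ)/def2-SVP, the saddle point's and those of the minima on both sides, the barrier in electronic energy above the separated molecules in the gas phase comes to 7.9 kcal/mol at B3LYP-D3(BJ)/def2-SVP, 7.1 kcal/mol at B3LYP-D3(BJ)/6-31G(d), 12.4 kcal/mol at B3LYP-D3(BJ)/def2-TZVP, 10.1 kcal/mol at PBE0-D3(BJ)/def2-TZVP, 12.8 kcal/mol at ωB97M-V/def2-TZVP and 12.5 kcal/mol at ωB97X-D/6-311+G(d,p).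

Now the two sides of the step, the separate reactants against `CC(C)(C)N1C[C@H](CC#N)CO1`. The board starts with a reaction energy that comes to -31.1 kcal/mol between the separate, relaxed molecules of the two sides, in electronic energy at B3LYP-D3(BJ)/def2-SVP in the gas phase. Beside it we write a reaction energy that comes to -32.9 kcal/mol between the separate, relaxed molecules of the two sides, in electronic energy at B3LYP-D3(BJ)/6-31G(d)//B3LYP-D3(BJ)/def2-SVP in the gas phase. Next comes a reaction energy that comes to -24.6 kcal/mol between the separate, relaxed molecules of the two sides, in electronic energy at B3LYP-D3(BJ)/def2-TZVP//B3LYP-D3(BJ)/def2-SVP in the gas phase. Then we add a reaction energy that comes to -33.8 kcal/mol between the separate, relaxed molecules of the two sides, in electronic energy at PBE0-D3(BJ)/def2-TZVP//B3LYP-D3(BJ)/def2-SVP in the gas phase. The row continues with a reaction energy that comes to -34.7 kcal/mol between the separate, relaxed molecules of the two sides, in electronic energy at ωB97M-V/def2-TZVP//B3LYP-D3(BJ)/def2-SVP in the gas phase. It closes with a reaction energy that comes to -33.4 kcal/mol between the separate, relaxed molecules of the two sides, in electronic energy at ωB97X-D/6-311+G(d,p)//B3LYP-D3(BJ)/def2-SVP in the gas phase.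

We return to the barriers and take the shifts in the same order. Taking the basis sets, from B3LYP-D3(BJ)/def2-SVP to B3LYP-D3(BJ)/6-31G(d)//B3LYP-D3(BJ)/def2-SVP the barrier, counted from the separated molecules, moves by 0.8 kcal/mol: the two values count as about the same; both barriers are in electronic energy in the gas phase. With the next basis set, from B3LYP-D3(BJ)/def2-SVP to B3LYP-D3(BJ)/def2-TZVP//B3LYP-D3(BJ)/def2-SVP the barrier, counted from the separated molecules, rises by 4.5 kcal/mol; both barriers are in electronic energy in the gas phase. Then, from B3LYP-D3(BJ)/def2-SVP to PBE0-D3(BJ)/def2-TZVP//B3LYP-D3(BJ)/def2-SVP the barrier, counted from the separated molecules, rises by 2.2 kcal/mol; both barriers are in electronic energy in the gas phase. Next in our order, from B3LYP-D3(BJ)/def2-SVP to ωB97M-V/def2-TZVP//B3LYP-D3(BJ)/def2-SVP the barrier, counted from the separated molecules, rises by 4.9 kcal/mol; both barriers are in electronic energy in the gas phase. And closing the row, from B3LYP-D3(BJ)/def2-SVP to ωB97X-D/6-311+G(d,p)//B3LYP-D3(BJ)/def2-SVP the barrier, counted from the separated molecules, rises by 4.6 kcal/mol; both barriers are in electronic energy in the gas phase.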